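`CCC/[C:9](C)=[S+:7]/[O-:5].CC(C)[C:2]#[CH:8]>>CCC[C@@:9]1(C)[S:7][O:5][CH:8]=[C:2]1C(C)C`

`CCC/[C:9](C)=[S+:7]/[O-:5].c1cc([C:2]#[CH:8])co1>>CCC[C@:9]1(C)[S:7][O:5][CH:8]=[C:2]1c1ccoc1`

The two reactions drawn here belong to one class: read from left to right, each is a 1,3-dipolar cycloaddition of a sulfine (a thiocarbonyl oxide) to an alkyne.

Same in both reactions: the sulfine, where C9 carries a methyl and a propyl group and is double-bonded to S7, and S7 bears O5, with a formal plus on S7 and a formal minus on O5. The partner in each case is a terminal alkyne, C2 triple-bonded to C8, with a hydrogen on C8. Two bonds form, C9-C2 and O5-C8, and none is drawn as breaking. C9-S7 drops to a single bond, and C2-C8 ends as a double bond. The one group that is changed sits directly on C2, an atom that gains a bond. The isopropyl member has an isopropyl group there, attached through its central carbon. The 3-furyl member has a 3-furyl group there, a five-membered ring of four carbons and one oxygen, attached through a ring carbon. Each product is a neutral five-membered ring running C9, S7, O5, C8, C2. C9 ends up with four single bonds: to S7, C2, the methyl and the propyl. S7 and O5 carry no formal charge. The changed group stays on C2, now double-bonded to C8, which keeps its hydrogen.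

Both kinds of energy are computed on one set of geometries, optimised at B3LYP-D3(BJ)/def2-SVP, with the harmonic frequencies from there; either member's barrier starts from the separated molecules; the barriers are given at B3LYP-D3(BJ)/def2-SVP, in the gas phase, all of them; two barriers that lie 1.0 kcal/mol or less apart count as too close to call; a free energy here means 298.15 K and an ideal gas at 1 atm for every molecule; at the saddle point the two molecules move as one: of two molecules' translation and rotation only one molecule's is left, and the free energy counts that loss where the electronic energy does not.

In electronic energy one finds a barrier of 15.9 kcal/mol for the isopropyl member and of 13.9 kcal/mol for the 3-furyl member, a gap of 2.0 kcal/mol with the 3-furyl member as the lower.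

For the isopropyl member the barrier in free energy is 30.8 kcal/mol, for the 3-furyl member it is 28.4 kcal/mol, a gap of 2.4 kcal/mol with the 3-furyl member as the lower.

Going from electronic energy to free energy, the barrier of the isopropyl member moves by +14.9 kcal/mol, that of the 3-furyl member by +14.5 kcal/mol; the 3-furyl member's barrier less the isopropyl member's makes a gap of -2.0 kcal/mol before the change and of -2.4 kcal/mol after, a move of 0.4 kcal/mol.

Across 562 counted pairs of 457 reactions in this class, the sizes of the moves have these medians: 13.5 kcal/mol for a barrier, 0.4 kcal/mol for a gap; for eight of ten gaps the move is 0.7 kcal/mol or less; of the 276 pairs whose gap is called in electronic energy, the order in free energy is the same in 221, the reverse in none and too close to call in 55; this pair is one of those counted.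

As for a further pair of this class, carry the gap over from electronic energy to free energy unchanged and allow 0.7 kcal/mol, which covers eight cases of ten; the barriers themselves move at least twice as far: 13.5 kcal/mol in the median against 0.4 kcal/mol; none of these numbers says how accurate the harmonic treatment is.

Worked on this pair: a move of 0.4 kcal/mol, within the allowance of 0.7 kcal/mol; the 3-furyl member has the lower barrier in electronic energy and in free energy alike: the order holds.

How often such an estimate holds was counted on some computed cases of the class; for further cases it may hold less often.

The def2-SVP basis is too small for the bonds of oxidised sulfur. The electronic barriers are better taken from ωB97M-V/def2-TZVP, which on the same geometries gives 26.1 kcal/mol for the isopropyl member and 24.7 kcal/mol for the 3-furyl member.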